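`C[C:8]#[N+:9][S-:6].CC/[CH:7]=[CH:3]/C=O>>CC[C@H:7]1[S:6][N:9]=[C:8](C)[C@@H:3]1C=O`

`C[C:8]#[N+:9][S-:6].CO/[CH:7]=[CH:3]/C=O>>CO[C@H:7]1[S:6][N:9]=[C:8](C)[C@@H:3]1C=O`

The pair shown is made of two reactions of a single class: each time, from left to right as drawn, a 1,3-dipolar cycloaddition of a nitrile sulfide to an alkene.

The two members differ in one group: C7 bears an ethyl group in the ethyl member and a methoxy group, attached through its oxygen, in the methoxy member. On the left-hand side of each reaction stand two molecules. One is the nitrile sulfide, a chain of C8, N9 and S6 with a methyl group on C8, a triple bond between C8 and N9, a positive formal charge on N9 and a negative one on S6. The other is the alkene, with its double bond between C3 and C7 and a formyl group on C3. The right-hand side of each reaction is a single molecule with a five-membered ring. That ring runs from C3 through C8, N9, S6 and C7 back to C3. Two bonds are new on the right-hand side: C8-C3 forms and S6-C7 forms. C8-N9, triple on the left, is a double bond on the right, and C3-C7 drops to a single bond. The formal charges on N9 and S6 are gone. The changed group stands directly on C7, an atom whose bonds change, on both sides: on an alkene carbon at the left, and on the ring carbon bonded to S6 at the right.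

Which member has the lower, that is the more negative, reaction energy is said only for differences above 1.0 kcal/mol; the level B3LYP-D3(BJ)/def2-SVP and the gas phase are common to the four reaction energies; reactants and products keep the structures optimised at B3LYP-D3(BJ)/def2-SVP, where their harmonic frequencies are computed as well; either member's reaction energy is a difference between the separate, relaxed molecules of the two sides: right-hand side less left-hand side; the zero-point-corrected energy of a molecule is its electronic energy together with what its harmonic vibrations hold at absolute zero.

The reaction energies in electronic energy are -38.2 kcal/mol (the ethyl member) and -32.6 kcal/mol (the methoxy member); the ethyl member's reaction energy is the lower of the two, by 5.6 kcal/mol.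

In the zero-point-corrected energy the ethyl member shows a reaction energy of -34.9 kcal/mol, the methoxy member one of -29.9 kcal/mol: the ethyl member is lower in reaction energy by 5.0 kcal/mol.

The difference, the methoxy member's reaction energy less the ethyl member's, is itself a reaction energy: that of a formal exchange, the methoxy member's reaction run forwards and the ethyl member's run backwards.

Between electronic energy and the zero-point-corrected energy the shifts in reaction energy are +3.3 kcal/mol for the ethyl member, +2.7 kcal/mol for the methoxy member; that takes the difference from +5.6 kcal/mol to +5.0 kcal/mol: a change of 0.6 kcal/mol.

For 1,143 counted pairs from 638 reactions of the class, this change of the kind of energy shifts a reaction energy by 3.8 kcal/mol and the difference within a pair by 0.3 kcal/mol, median sizes; in eight pairs out of ten the difference changes by at most 0.7 kcal/mol; 887 pairs can be ranked in electronic energy, and in the zero-point-corrected energy the ranking is unchanged in 841, reversed in none and lost, as too close, in 46; this pair is one of the pairs counted for the class.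

Looking ahead to the next pair of this class, take the difference in the zero-point-corrected energy to be its value in electronic energy: within 0.7 kcal/mol of that value eight times out of ten; of the 887 ranked pairs the ranking survives in 841; for a single reaction energy the median shift is 3.8 kcal/mol: at least twice a difference's 0.3 kcal/mol; the accuracy of the harmonic treatment is not what these counts test.

The rule, applied to this pair, misses by 0.6 kcal/mol, within the 0.7 kcal/mol allowed; the ethyl member stays the lower member, in electronic energy and in the zero-point-corrected energy.

How often such an estimate holds was counted on some computed cases of the class; for further cases it may hold less often.

With the geometries unchanged, a better level, ωB97M-V/def2-TZVP, gives electronic reaction energies of -45.7 kcal/mol for the ethyl member and -40.8 kcal/mol for the methoxy member.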